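Begin with the structures as drawn. The (trimethylsilyl)methyl member starts from `C[C@@H:7]1[N:3]=[N:9][CH2:6][CH:8]=[C:4]1C[Si](C)(C)C`, the fluoro member from `C[C@H:7]1[N:3]=[N:9][CH2:6][CH:8]=[C:4]1F`. Each is a six-membered ring, running C7, N3, N9, C6, C8, C4 and back to C7. N3 and N9 share a double bond, and so do C4 and C8. C7 carries a methyl group and C6 is a methylene. What has to happen can be read from the products: C7-N3 and C6-N9 break, dinitrogen leaves, and an open diene remains. In that diene C7-C4 rises to a double bond, C8-C6 rises to a double bond and C4-C8 drops to a single bond, while in the dinitrogen N3-N9 rises to a triple bond.

The one change is the group on C4. That atom keeps all its bonds, but it stands next to C7, which loses its bond to nitrogen. What would the group do from there? The forecaster reasoned that the (trimethylsilyl)methyl group would feed electron density into the developing pi system and ease the stretching of C7-N3. A fluoro group on C4 was expected to pull electron density inductively and slightly destabilize an electron-poor transition state. The forecaster expected the (trimethylsilyl)methyl member to have the lower barrier, and it guessed the size of the gap as well.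

For the energies, the level is ωB97M-V/def2-TZVP//B3LYP-D3(BJ)/def2-SVP in the gas phase and the energies are given in electronic energy, unless something else is named; a barrier is counted from the reactant at its lowest located minimum. The blind forecast that the (trimethylsilyl)methyl member would have the lower barrier does not hold: the barrier in electronic energy above the reactant at its lowest located minimum at ωB97M-V/def2-TZVP//B3LYP-D3(BJ)/def2-SVP in the gas phase for the fluoro member, 15.9 kcal/mol, is lower than that for the (trimethylsilyl)methyl member, 17.2 kcal/mol. As for the size, the blind forecast of 1.5 kcal/mol for the gap by which the (trimethylsilyl)methyl member would lie below the other, both barriers taken in electronic energy above the reactant at its lowest located minimum at ωB97M-V/def2-TZVP//B3LYP-D3(BJ)/def2-SVP in the gas phase, came out 2.8 kcal/mol too large. How much separates the two members once their barriers stand side by side? The barrier in electronic energy above the reactant at its lowest located minimum at ωB97M-V/def2-TZVP//B3LYP-D3(BJ)/def2-SVP in the gas phase of the fluoro member lies 1.3 kcal/mol below that of the (trimethylsilyl)methyl member.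

What has to be known next is what each transition state looks like, bond by bond. C7 stands next to the changed group. How long is C7-N3 at the saddle point? The optimised structures have C7-N3 at 1.86 Å at the transition state of the (trimethylsilyl)methyl member and C7-N3 at 1.89 Å at the transition state of the fluoro member. And the bond at the other end of the ring, C6-N9, which the group on C4 reaches through C8? C6-N9 at the transition state of the fluoro member, 1.81 Å, is shorter than that bond at the transition state of the (trimethylsilyl)methyl member, 1.87 Å.

Lengths are one measure. Bond orders are Wiberg bond orders in the IAO basis, at B3LYP-D3(BJ)/def2-SVP. How far has each bond come? In the calculation, at the transition state of the (trimethylsilyl)methyl member, C6-N9 and C7-N3 are about equally far along, and at the transition state of the fluoro member, C7-N3 and C6-N9 are about equally far along. The two members are about the same in the share of its change in bond order that C7-N3 has made and the share of its change in bond order that C6-N9 has made, all at the transition state. Where on the path does that place the saddle point? The transition state is central in both members. And where does the step end? The reaction energy in electronic energy between the separate, relaxed molecules of the two sides at ωB97M-V/def2-TZVP//B3LYP-D3(BJ)/def2-SVP in the gas phase for the (trimethylsilyl)methyl member, -33.8 kcal/mol, is higher than that for the fluoro member, -38.1 kcal/mol.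

Does the barrier go along with the C6-N9 distance at the transition state?

In this pair the lower barrier in electronic energy above the reactant at its lowest located minimum at ωB97M-V/def2-TZVP//B3LYP-D3(BJ)/def2-SVP in the gas phase goes with the shorter C6-N9 distance at the transition state.

One thing remains to be checked, the level used for the geometries. The barrier in electronic energy above the reactant at its lowest located minimum at B3LYP-D3(BJ)/def2-SVP in the gas phase for the (trimethylsilyl)methyl member, 13.0 kcal/mol, and that for the fluoro member, 12.2 kcal/mol, are about the same.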